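`COC(OC)c1cc[n:9][c:8]([N:4]=[N+:1]=[N-:3])c1`

The reactant is a pyridine ring in which N9 is the ring nitrogen. Its neighbour C8 carries the azide chain, with N4 bonded to C8, N1 in the middle and N3 at the free end. A carbon with two methoxy groups hangs on the ring at the next position but one from C8, and no reacting atom carries it. The step as drawn is `COC(OC)c1cc[n:9][c:8]([N:4]=[N+:1]=[N-:3])c1>>COC(OC)c1cc[n:9]2[c:8](c1)[n:4][n:1][n:3]2`. Across the arrow, N9-N3 forms. The product has a five-membered ring fused to the six-membered one. The step drawn here, read from left to right, is an azide-tetrazole ring closure.

What has to be known before a barrier for this step can be quoted? First, where the structures come from: the saddle point and the minima on both sides were optimised at B3LYP-D3(BJ)/def2-SVP, and every other level is a single point on those geometries. Then two questions stay open. How high is the barrier at each level? And how far does each single point stand from the level of the geometries? Barriers are counted from the reactant at its lowest located minimum; unless something else is named they are given in electronic energy, in the gas phase, at B3LYP-D3(BJ)/def2-SVP.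

The calculation finds a barrier of 20.4 kcal/mol in electronic energy above the reactant at its lowest located minimum at B3LYP-D3(BJ)/def2-SVP in the gas phase. The first single point delivers a barrier of 21.7 kcal/mol in electronic energy above the reactant at its lowest located minimum at ωB97X-D/def2-SVP//B3LYP-D3(BJ)/def2-SVP in the gas phase. Its partner with the other basis set brings a barrier of 21.7 kcal/mol in electronic energy above the reactant at its lowest located minimum at ωB97X-D/def2-TZVP//B3LYP-D3(BJ)/def2-SVP in the gas phase. Then comes a barrier of 23.4 kcal/mol in electronic energy above the reactant at its lowest located minimum at M06-2X/def2-TZVP//B3LYP-D3(BJ)/def2-SVP in the gas phase. Another single point supplies a barrier of 19.9 kcal/mol in electronic energy above the reactant at its lowest located minimum at PBE0-D3(BJ)/def2-TZVP//B3LYP-D3(BJ)/def2-SVP in the gas phase. The list closes with a barrier of 19.9 kcal/mol in electronic energy above the reactant at its lowest located minimum at ωB97M-V/def2-TZVP//B3LYP-D3(BJ)/def2-SVP in the gas phase.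

A sceptic also asks where the product stands relative to the reactant, level by level. The geometries' own level assigns the step a 0.7 kcal/mol reaction energy in electronic energy between the separate, relaxed molecules of the two sides at B3LYP-D3(BJ)/def2-SVP in the gas phase. The first single point assigns a -3.5 kcal/mol reaction energy in electronic energy between the separate, relaxed molecules of the two sides at ωB97X-D/def2-SVP//B3LYP-D3(BJ)/def2-SVP in the gas phase. Its partner yields a -3.6 kcal/mol reaction energy in electronic energy between the separate, relaxed molecules of the two sides at ωB97X-D/def2-TZVP//B3LYP-D3(BJ)/def2-SVP in the gas phase. Next stands a -2.8 kcal/mol reaction energy in electronic energy between the separate, relaxed molecules of the two sides at M06-2X/def2-TZVP//B3LYP-D3(BJ)/def2-SVP in the gas phase. Then comes a -4.9 kcal/mol reaction energy in electronic energy between the separate, relaxed molecules of the two sides at PBE0-D3(BJ)/def2-TZVP//B3LYP-D3(BJ)/def2-SVP in the gas phase. The list closes with a -5.1 kcal/mol reaction energy in electronic energy between the separate, relaxed molecules of the two sides at ωB97M-V/def2-TZVP//B3LYP-D3(BJ)/def2-SVP in the gas phase.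

That leaves the distance of each barrier from the geometries' own level, taken in the order used above. In electronic energy in the gas phase, the change from B3LYP-D3(BJ)/def2-SVP to ωB97X-D/def2-SVP//B3LYP-D3(BJ)/def2-SVP raises the barrier, counted from the reactant at its lowest located minimum, by 1.3 kcal/mol. Then, in electronic energy in the gas phase, the change from B3LYP-D3(BJ)/def2-SVP to ωB97X-D/def2-TZVP//B3LYP-D3(BJ)/def2-SVP raises the barrier, counted from the reactant at its lowest located minimum, by 1.3 kcal/mol. Next, in electronic energy in the gas phase, the change from B3LYP-D3(BJ)/def2-SVP to M06-2X/def2-TZVP//B3LYP-D3(BJ)/def2-SVP raises the barrier, counted from the reactant at its lowest located minimum, by 3.0 kcal/mol. After that, in electronic energy in the gas phase, the change from B3LYP-D3(BJ)/def2-SVP to PBE0-D3(BJ)/def2-TZVP//B3LYP-D3(BJ)/def2-SVP moves the barrier, counted from the reactant at its lowest located minimum, by 0.5 kcal/mol, which counts as about the same. Finally, in electronic energy in the gas phase, the change from B3LYP-D3(BJ)/def2-SVP to ωB97M-V/def2-TZVP//B3LYP-D3(BJ)/def2-SVP moves the barrier, counted from the reactant at its lowest located minimum, by 0.5 kcal/mol, which counts as about the same.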